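`CO[C:7](=[CH2:8])[CH-:9][N+:6]#[C:4]c1ccc(C#N)cc1`

Let us start at the board with the left-hand structure and walk along its heavy atoms. C7 carries a methoxy group and is drawn double to C8, a methylene end with two hydrogens. C7 is also joined to C9, which holds one hydrogen and a formal negative charge. C9 is bonded to N6, which has a formal positive charge, and N6 is drawn triple to C4. C4 carries a benzene ring, and that ring has a cyano group in the para position. So the two ends of this chain of five atoms are C8 and C4: the methylene end on one side, the ring-bearing carbon on the other. On the board we write the step: `CO[C:7](=[CH2:8])[CH-:9][N+:6]#[C:4]c1ccc(C#N)cc1>>CO[C:7]1=[CH:9][N:6]=[C:4](c2ccc(C#N)cc2)[CH2:8]1`.

The step drawn here, read from left to right, is a 1,5-electrocyclisation of a C-vinyl nitrile ylide.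

Now we read the right-hand side. The product as drawn holds a five-membered ring with one nitrogen in it, and it carries no formal charges. The methoxy group stays on C7 and the benzene ring stays on C4. One new bond is drawn, C4-C8, and nothing breaks. C9-C7 rises to a double bond, C7-C8 drops to a single bond, and C4-N6 is drawn triple on the left and double on the right.

C4-C8 is the bond we watch along the path. When we speak of how far a bond has come, by bond order is meant the Wiberg bond order in the IAO basis. For the heights we are about to meet, unless the sentence names something else, read every energy as electronic energy at B3LYP-D3(BJ)/def2-SVP in the gas phase and every barrier as measured from the minimum at the reactant end of the path. The path has a single stage.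

We put a finger on C4 and C8 and read off the distance between them. The point at 25% of the stretch of the path in which the bonds change has an electronic energy at B3LYP-D3(BJ)/def2-SVP in the gas phase of 11.9 kcal/mol above the minimum at the reactant end of the path, with 2.49 Å for C4-C8 (bond order 0.25). Where does the transition state lie? The transition state lies at 29% of the stretch of the path in which the bonds change. How high is the barrier? The calculation gives a barrier that comes to 12.0 kcal/mol above the minimum at the reactant end of the path, in electronic energy at B3LYP-D3(BJ)/def2-SVP in the gas phase. Beside it stands a barrier that comes to 10.8 kcal/mol above the minimum at the reactant end of the path, in electronic energy at ωB97M-V/def2-TZVP//B3LYP-D3(BJ)/def2-SVP in the gas phase. How far has the bond change come at the transition state? Judged by how far the bond change has come at the transition state, 24% (under 40% early, over 60% late), the transition state is early; the per cent of the stretch says where it lies on the way, which is another measure. And at what point of the stretch is C4-C8 half changed? C4-C8 is half changed at 49% of the stretch of the path in which the bonds change.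

We return to C4 and C8 on the other side of the saddle point. The point at 51% of the stretch of the path in which the bonds change has an electronic energy at B3LYP-D3(BJ)/def2-SVP in the gas phase of 8.2 kcal/mol above the minimum at the reactant end of the path, with 2.20 Å for C4-C8 (bond order 0.55). The path goes on beyond the point at 51% of that stretch: the energy there is still 49.1 kcal/mol above the minimum at the product end of the path. For the step as a whole the calculation has a reaction energy of -40.9 kcal/mol between the minima at the two ends of the path, in electronic energy at B3LYP-D3(BJ)/def2-SVP in the gas phase.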